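At the reactant end of the path stand two molecules, drawn here with labels on the reacting atoms: `C[c:3]1[n:4][cH:5][cH:7][n:8][n:6]1.O=[N+]([O-])[CH:9]=[CH2:1]>>C[C@@:3]12[N:4]=[CH:5][C@@H:7]([N:8]=[N:6]1)[C@@H:9]([N+](=O)[O-])[CH2:1]2`

The step drawn here, read from left to right, is a Diels-Alder reaction of an azine with an alkene.

One molecule, `C[c:3]1[n:4][cH:5][cH:7][n:8][n:6]1`, is a six-membered ring with three nitrogen atoms and a methyl group on one carbon. Going round the ring from the carbon that bears the methyl group, C3, one passes N4, C5, C7, N8 and N6 and returns to C3. The other molecule, `[CH2:1]=[CH:9][N+](=O)[O-]`, is an alkene with two carbons: C9 bears the nitro group, and C1 is the methylene end.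

Which bonds have to change? Comparing the two sides of the arrow, two bonds form: C3-C1 is one new bond and C7-C9 is the other. The methylene end thus goes to the carbon with the methyl group, and the carbon with the nitro group goes to C7. C1-C9 drops to a single bond. Inside the ring, N6-N8 rises to a double bond, and N4-C5 rises to a double bond. Each of C3-N6, N8-C7, C3-N4 and C5-C7 drops to a single bond. C3 and C7 are then linked by three bridges of two atoms each: N4 and C5, N6 and N8, C1 and C9. The product holds every atom of both molecules.

What stays open is what the structures cannot tell: how high the climb is, where the transition state lies, and how the two new bonds stand against each other. Two conventions are needed for the answers. Unless something else is named, an energy here is an electronic energy at B3LYP-D3(BJ)/def2-SVP in the gas phase, and a barrier is counted from the complex of the two partners. By bond order is meant the Wiberg bond order in the IAO basis.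

How far apart are the atoms that are to be bonded, near the start of the stretch of interest? The two pairs to watch are C3 with C1 and C7 with C9. 3% into the stretch of the path in which the bonds change, the electronic energy at B3LYP-D3(BJ)/def2-SVP in the gas phase stands at 10.0 kcal/mol above the complex of the two partners; C3-C1 is 2.57 Å long (bond order 0.06), C7-C9 is 2.66 Å long (0.05).

Where does the transition state lie? The same two pairs are the thing to look at again, now at the top of the climb. The transition state comes at 54% of the stretch of the path in which the bonds change. Up at the saddle, 54% into the stretch of the path in which the bonds change, the electronic energy at B3LYP-D3(BJ)/def2-SVP in the gas phase stands at 24.5 kcal/mol above the complex of the two partners; C3-C1 is 2.08 Å long (bond order 0.42), C7-C9 is 2.13 Å long (0.39).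

How high is that climb? The calculation finds a barrier in electronic energy above the complex of the two partners at B3LYP-D3(BJ)/def2-SVP in the gas phase that comes to 24.5 kcal/mol. Beside it stands a barrier in electronic energy above the complex of the two partners at ωB97M-V/def2-TZVP//B3LYP-D3(BJ)/def2-SVP in the gas phase that comes to 25.9 kcal/mol.

How far have the bond changes come at that saddle? Judged by how far the bond changes have come, the transition state is central.

How do the two new bonds stand against each other? At the transition state, C3-C1 and C7-C9 are about equally far along. Along the path, C3-C1 is half changed at 58% of the stretch of the path in which the bonds change, and C7-C9 is half changed at 60% of that stretch.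

In how many stages do the bonds change? Along the path the bonds change in one stage.

What remains is the other side of the saddle, where the two pairs of atoms and the energy are worth reading once more. 73% into the stretch of the path in which the bonds change, the electronic energy at B3LYP-D3(BJ)/def2-SVP in the gas phase stands at 18.4 kcal/mol above the complex of the two partners; C3-C1 is 1.89 Å long (bond order 0.68), C7-C9 is 1.96 Å long (0.64). At 73% of that stretch the path is not yet at its end: the energy there lies 25.5 kcal/mol above the minimum at the product end of the path. The step has a -7.1 kcal/mol reaction energy in electronic energy between the minima at the two ends of the path at B3LYP-D3(BJ)/def2-SVP in the gas phase. For steps of this kind the more reliable ωB97M-V/def2-TZVP puts the reaction energy about 6 kcal/mol lower than B3LYP-D3(BJ)/def2-SVP does, which would make it about -13 kcal/mol for this step.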